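What could the forecaster see? It had the structures, the bonds that change, the level and the medium, and it had no computed number of any kind. The step it faced is `COC[C:5](=[C:2]=[O:8])[C:3](C)=[O:6].C[C:9]#[CH:7]>>COC[c:5]1[c:2](=[O:8])[cH:7][c:9](C)[o:6][c:3]1C`. The step drawn here, read from left to right, is a [4+2] cycloaddition of an alpha-oxoketene with an alkyne to a 4H-pyran-4-one. Partner A is `COC[C:5](=[C:2]=[O:8])[C:3](C)=[O:6]`, which bears C2, C3, C5, O6 and O8, and partner B is `[CH:7]#[C:9]C`, which bears C7 and C9.

What can be read off the drawing? In partner A, C2 is doubly bonded to both C5 and O8. C5 carries the methoxymethyl group and C3, and C3 carries a methyl group and a double bond to O6. The atoms O6, C3, C5 and C2 thus form a chain of four. In partner B, C7 and C9 share the triple bond, with a hydrogen on C7 and a methyl group on C9. The bonds O6-C9 and C2-C7 must form. The ring of the drawn product has six atoms.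

The drawing says nothing about how the two new bonds share the work, so that part had to be reasoned. The forecaster reasoned that C2 would be the most electrophilic site of partner A. It reasoned that C7 would be the more nucleophilic end of partner B. The forecaster pictured C7 attacking C2 while C9 took on positive character, with O6 capturing that carbon afterwards. From this the forecaster expected two very unequal forming bonds, with C2-C7 well along and O6-C9 trailing at a clearly greater distance. The forecaster judged that an alkyne would be a poor partner, and it reasoned from that and from the start in a complex to one figure for the barrier. The forecaster concluded that a strongly downhill step with one long forming bond should have an early transition state.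

Each of these claims needs its own test. Is there one saddle point between the two ends? The calculation locates one with a single imaginary frequency of 418i cm-1, and the path has a single stage.

How far apart are the reacting atoms at that point? The optimised structure has C2-C7 measuring 1.99 Å at the transition state; the forecast of 2.05 Å for C2-C7 was 0.06 Å too long, which counts as a hit. Then comes O6-C9 measuring 2.34 Å. The forecast of 2.55 Å for O6-C9 was 0.21 Å too long. The yardstick for both is C2-C7 measuring 1.46 Å at the product end of the path and O6-C9 measuring 1.36 Å.

A distance alone leaves open how much bonding exists at it, so a second measure is needed. Here the charges are IAO charges and the bond orders are of Wiberg's kind, in the IAO basis, at B3LYP-D3(BJ)/def2-SVP. The saddle point carries a C2-C7 bond order of 0.38 at the transition state and an O6-C9 bond order of 0.12. What of the bonds already present? Partner B's triple bond shows a C9-C7 bond order of 2.45. Partner A shows a C5-C2 bond order of 1.41 and a C3-C5 bond order of 1.17.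

Which motion carries the reaction across the saddle? In the imaginary mode, C2-C7 makes up 81% of the stretching of the two forming bonds in the imaginary mode, and O6-C9 makes up 19% of the stretching of the two forming bonds in the imaginary mode. As for the sequence, along the path C2-C7 changes before O6-C9. How far has each new bond come? C2-C7 has made 35% of its change in bond order at the transition state, and O6-C9 has made 11% of its change in bond order. The two forming bonds have made 23% of their change in bond order on average. The blind forecast that the transition state would be early holds: the saddle point is early.

The energies remain to be examined, and their convention has to be fixed beforehand: what follows is free energy (low modes after Grimme, 1 M) at ωB97M-V/def2-TZVP on geometries from B3LYP-D3(BJ)/def2-SVP in the gas phase wherever nothing else is named, with each barrier counted from the complex of the two partners. Which pair of frontier orbitals faces the reaction? Partner A has the LUMO of partner A at -1.6 eV at B3LYP-D3(BJ)/def2-SVP, and partner B has the HOMO of partner B at -7.3 eV at B3LYP-D3(BJ)/def2-SVP. The gap from the HOMO of partner B to the LUMO of partner A at B3LYP-D3(BJ)/def2-SVP, 5.8 eV, is smaller than the gap from the HOMO of partner A to the LUMO of partner B at B3LYP-D3(BJ)/def2-SVP, 8.2 eV.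

What does reshaping the partners cost? The electronic distortion energy of partner A at B3LYP-D3(BJ)/def2-SVP in the gas phase, 19.4 kcal/mol, is larger than that of partner B, 8.4 kcal/mol. Against this cost stands an electronic interaction energy of -14.5 kcal/mol between the two distorted partners at the transition state at B3LYP-D3(BJ)/def2-SVP in the gas phase.

Where does the path end? The calculation arrives at a reaction energy in free energy (low modes after Grimme, 1 M) between the minima at the two ends of the path at ωB97M-V/def2-TZVP//B3LYP-D3(BJ)/def2-SVP in the gas phase that comes to -48.3 kcal/mol.

How high, finally, is the pass? One figure is a 13.4 kcal/mol barrier in electronic energy above the separated molecules at B3LYP-D3(BJ)/def2-SVP in the gas phase. The other figure is a 25.9 kcal/mol barrier in free energy (low modes after Grimme, 1 M) above the complex of the two partners at ωB97M-V/def2-TZVP//B3LYP-D3(BJ)/def2-SVP in the gas phase. The blind forecast of 23.0 kcal/mol for the barrier in free energy (low modes after Grimme, 1 M) above the complex of the two partners at ωB97M-V/def2-TZVP//B3LYP-D3(BJ)/def2-SVP in the gas phase was 2.9 kcal/mol too low.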